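`C[N-:4][N+:5]#[C:6]C(F)(F)F.C/[CH:8]=[CH:2]\OC(F)(F)F`

Five atoms make up the ring in which the bonds change: N4, N5, C6, C2 and C8. Three of them come from one partner and two from the other, and the drawn reaction shows which: `C[N-:4][N+:5]#[C:6]C(F)(F)F.C/[CH:8]=[CH:2]\OC(F)(F)F>>C[N:4]1[N:5]=[C:6](C(F)(F)F)[C@@H:2](OC(F)(F)F)[C@H:8]1C`. As drawn, from left to right, this step is a 1,3-dipolar cycloaddition of a nitrile imine to an alkene. Throughout, the charges are IAO charges and the bond orders are of Wiberg's kind, in the IAO basis.

Read from the left, one partner is a chain of three atoms. N4 carries a methyl group and a formal negative charge, N5 carries a formal positive charge, and C6 carries a trifluoromethyl group and is joined to N5 by a triple bond. The other partner has a double bond between C8 and C2; C8 bears a methyl group and C2 a trifluoromethoxy group.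

In the drawn product a ring of five atoms has closed. C6-C2 and N4-C8 are the two new bonds, C2-C8 drops to a single bond, and C6-N5 is drawn as a double bond. The ends of the chain, C6 and N4, are thus tied to the two carbons of the former double bond. Each substituent stays on its atom: the methyl groups on N4 and C8, the trifluoromethyl group on C6, the trifluoromethoxy group on C2. C2 and C8 are stereocentres in the drawn product.

What the drawing leaves open is the energy of the way from one side to the other and the place of the transition state on it. For the energies, here the level is B3LYP-D3(BJ)/def2-SVP in the gas phase, energies are told in electronic energy and a barrier is measured from the complex of the two partners, save where something else is named. Along the path the bonds change in one stage.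

Where along the way does the transition state lie? The transition state is reached at 34% of the stretch of the path in which the bonds change. How far have the two forming bonds changed there? The two forming bonds have made 23% of their change in bond order at the transition state, on average: by that measure (under 40% early, over 60% late) it is early; where it lies on the way, in per cent of the stretch, is another measure. For C6-C2 and N4-C8, the point at 34% of the stretch of the path in which the bonds change has an electronic energy at B3LYP-D3(BJ)/def2-SVP in the gas phase of 11.1 kcal/mol above the complex of the two partners, with 2.29 Å for C6-C2 (bond order 0.25), 2.43 Å for N4-C8 (0.20).

How high is the climb? The calculation arrives at a barrier that comes to 11.1 kcal/mol above the complex of the two partners, in electronic energy at B3LYP-D3(BJ)/def2-SVP in the gas phase. Beside it stands a barrier that comes to 13.9 kcal/mol above the complex of the two partners, in electronic energy at ωB97M-V/def2-TZVP//B3LYP-D3(BJ)/def2-SVP in the gas phase.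

And how do C6-C2 and N4-C8 stand toward the close of the stretch? The point at 97% of the stretch of the path in which the bonds change has an electronic energy at B3LYP-D3(BJ)/def2-SVP in the gas phase of 41.3 kcal/mol below the complex of the two partners, with 1.57 Å for C6-C2 (bond order 0.96), 1.68 Å for N4-C8 (0.87). From the point at 97% of that stretch the energy has 21.3 kcal/mol yet to fall to the minimum at the product end of the path. The step has a reaction energy that comes to -62.6 kcal/mol between the minima at the two ends of the path, in electronic energy at B3LYP-D3(BJ)/def2-SVP in the gas phase.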